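Note to self, for the next time I open this: start with who sits where in `C/[N:4]=[C:8](\C)[O:3][c:1]1cccc(C(=O)C(F)(F)F)c1>>C[N:4]([C:8](C)=[O:3])[c:1]1cccc(C(=O)C(F)(F)F)c1`. C1 is a carbon of a six-membered benzene ring, and its one substituent is O3. Meta to C1, the ring carries a trifluoroacetyl group, a ketone carbonyl with a trifluoromethyl group on it, and that group is drawn unchanged on both sides. O3 links C1 to C8. C8 bears a methyl group and is double-bonded to N4, and N4 bears a methyl group of its own. On the right-hand side, N4 holds three carbons: its methyl group, C8 and C1. C8 keeps its methyl group and carries O3 as a carbonyl oxygen, so the ring has moved from oxygen to nitrogen.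

Reading the bonds off the two drawings: C1-N4 forms and C1-O3 breaks. O3-C8 rises to a double bond, and C8-N4 drops to a single bond. O3, C8 and N4 stay linked in that order, and C1 changes partner from one end of this chain to the other.

As drawn, from left to right, this step is a Chapman rearrangement.

The saddle point and the minima on both sides were optimised at B3LYP-D3(BJ)/def2-SVP, and every other level in these notes is a single point on those geometries. Three questions are open. How high is the barrier for carrying C1 across? How much energy separates the two sides? How far do these two numbers differ from level to level?

Barriers are counted from the reactant at its lowest located minimum; unless something else is named they are given in electronic energy, in the gas phase, at B3LYP-D3(BJ)/def2-SVP. The calculation gives a barrier in electronic energy above the reactant at its lowest located minimum at B3LYP-D3(BJ)/def2-SVP in the gas phase that comes to 38.9 kcal/mol. The step as drawn carries a reaction energy in electronic energy between the separate, relaxed molecules of the two sides at B3LYP-D3(BJ)/def2-SVP in the gas phase that comes to -19.3 kcal/mol.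

Three further levels remain, and I take them one name at a time.

On those geometries, the first name on my list yields a barrier in electronic energy above the reactant at its lowest located minimum at M06-2X/6-31G(d)//B3LYP-D3(BJ)/def2-SVP in the gas phase that comes to 42.0 kcal/mol. For the two sides it has a reaction energy in electronic energy between the separate, relaxed molecules of the two sides at M06-2X/6-31G(d)//B3LYP-D3(BJ)/def2-SVP in the gas phase that comes to -18.1 kcal/mol. In electronic energy in the gas phase, the change from B3LYP-D3(BJ)/def2-SVP to M06-2X/6-31G(d)//B3LYP-D3(BJ)/def2-SVP raises the barrier, counted from the reactant at its lowest located minimum, by 3.1 kcal/mol.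

On to the second name. Here the saddle point stands at a barrier in electronic energy above the reactant at its lowest located minimum at PBE0-D3(BJ)/def2-SVP//B3LYP-D3(BJ)/def2-SVP in the gas phase that comes to 36.8 kcal/mol. The two sides come with a reaction energy in electronic energy between the separate, relaxed molecules of the two sides at PBE0-D3(BJ)/def2-SVP//B3LYP-D3(BJ)/def2-SVP in the gas phase that comes to -20.4 kcal/mol. In electronic energy in the gas phase, the change from B3LYP-D3(BJ)/def2-SVP to PBE0-D3(BJ)/def2-SVP//B3LYP-D3(BJ)/def2-SVP lowers the barrier, counted from the reactant at its lowest located minimum, by 2.1 kcal/mol.

The third name, again on those geometries, yields a barrier in electronic energy above the reactant at its lowest located minimum at ωB97X-D/def2-TZVP//B3LYP-D3(BJ)/def2-SVP in the gas phase that comes to 38.2 kcal/mol. The step as drawn has a reaction energy in electronic energy between the separate, relaxed molecules of the two sides at ωB97X-D/def2-TZVP//B3LYP-D3(BJ)/def2-SVP in the gas phase that comes to -19.8 kcal/mol. In electronic energy in the gas phase, the change from B3LYP-D3(BJ)/def2-SVP to ωB97X-D/def2-TZVP//B3LYP-D3(BJ)/def2-SVP moves the barrier, counted from the reactant at its lowest located minimum, by 0.7 kcal/mol, which counts as about the same.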